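Start at the reactant end of the path, with the structures themselves and a suspicious eye: `c1ccc([N+:3](=[CH2:6])[O-:9])cc1.C=CC[CH:5]=[CH2:7]>>C=CC[C@@H:5]1[O:9][N:3](c2ccccc2)[CH2:6][CH2:7]1`. As drawn, from left to right, this step is a 1,3-dipolar cycloaddition of a nitrone to an alkene.

Read the left side atom by atom. N3 carries the phenyl ring, a double bond to the methylene carbon C6 and a single bond to O9. The formal positive charge stands on N3 and the formal negative charge on O9. In the other partner, C5 and C7 are joined by a double bond. C7 is a methylene end, and C5 carries the allyl group, whose own double bond stands apart from the labelled atoms.

Now compare the right side, and check each change against the drawing. Two bonds form: C6-C7 and O9-C5. C6-N3 drops to a single bond, and C7-C5 drops to a single bond. The drawn right side holds a ring of five atoms: O9, N3, C6, C7 and C5. The phenyl ring stays on N3, the allyl group stays on C5, and the terminal double bond of that allyl group appears on both sides.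

Distances and energies are absent from a drawing, and those have to come from the calculation. For all that comes, the level is B3LYP-D3(BJ)/def2-SVP in the gas phase, the energies are given in electronic energy and a barrier is counted from the complex of the two partners, unless something else is named. By bond order is meant the Wiberg bond order in the IAO basis.

Take the two pairs of atoms that have to meet: how far apart do C6 and C7, and O9 and C5, stand at a point low on the climb? At 24% of the stretch of the path in which the bonds change, the electronic energy at B3LYP-D3(BJ)/def2-SVP in the gas phase is 5.4 kcal/mol above the complex of the two partners, with C6-C7 at 2.55 Å (bond order 0.13), O9-C5 at 2.44 Å (0.11).

One claim needs its own check: where on that stretch is the transition state? The transition state is reached at 46% of the stretch of the path in which the bonds change.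

And how high does it stand? The calculation finds a barrier that comes to 8.4 kcal/mol in electronic energy above the complex of the two partners at B3LYP-D3(BJ)/def2-SVP in the gas phase. Beside it stands a barrier that comes to 12.3 kcal/mol in electronic energy above the complex of the two partners at ωB97M-V/def2-TZVP//B3LYP-D3(BJ)/def2-SVP in the gas phase.

Is this saddle point early or late, judged by the bonds themselves? Early or late is judged here by the bond orders: on average the two forming bonds have come 32% of their way at the transition state (early under 40%, late over 60%), which makes it early; the place on the way, in per cent of the stretch, is a second measure. Along the path the bonds change in one stage.

Back to the atoms, then: what do C6-C7 and O9-C5 show at the next point worth checking? At 50% of the stretch of the path in which the bonds change, the electronic energy at B3LYP-D3(BJ)/def2-SVP in the gas phase is 8.3 kcal/mol above the complex of the two partners, with C6-C7 at 2.16 Å (bond order 0.42), O9-C5 at 2.20 Å (0.30).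

The path goes on beyond the point at 50% of that stretch: the energy there is still 41.5 kcal/mol above the minimum at the product end of the path. Last comes a -33.2 kcal/mol reaction energy in electronic energy between the minima at the two ends of the path at B3LYP-D3(BJ)/def2-SVP in the gas phase.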